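`COC(=O)[c:4]1o[cH:9][cH:2][cH:1]1.c1coc([CH:7]=[O:6])n1`

Two bonds to make, C9-C7 and C4-O6, and none drawn as breaking: `COC(=O)[c:4]1o[cH:9][cH:2][cH:1]1.c1coc([CH:7]=[O:6])n1>>COC(=O)[C@:4]12O[C@H:9]([CH:2]=[CH:1]1)[C@@H:7](c1ncco1)[O:6]2`. On the left stands a five-membered ring with one oxygen, and C4 and C9 are the two ring carbons bonded to that oxygen. C4 carries the ester group, C9 a hydrogen. On the right, the aldehyde carbon C7 hangs on the other five-membered ring, the one with an oxygen and a nitrogen, and O6 is its carbonyl oxygen. So C9 takes C7 and C4 takes O6.

The drawn product says what else has to give: C9-C2 and C1-C4 each drop to a single bond, C2-C1 rises to a double bond, and C7-O6 drops to a single bond. In the product, C4 is bonded to the ester carbon, the ring oxygen, C1 and O6, and the ring oxygen still links C4 and C9.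

As drawn, from left to right, this step is a hetero-Diels-Alder reaction of a diene with a heterodienophile.

At the saddle point the reacting atoms form a ring of six atoms, exo. That saddle point and the minima on both sides were optimised at B3LYP-D3(BJ)/def2-SVP in gas phase, and every other level here is a single point on those geometries. How high is this barrier at each level? How far apart do the levels lie for this one saddle point? And what does the reaction energy read at each of them?

Convention for everything below: the level is B3LYP-D3(BJ)/def2-SVP in the gas phase, the energies are given in electronic energy and a barrier is counted from the separated molecules, unless something else is named.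

Shifts come ahead of the barriers themselves. Two levels keep the functional of the geometry's level and swap the basis set. In electronic energy in the gas phase, the change from B3LYP-D3(BJ)/def2-SVP to B3LYP-D3(BJ)/6-31G(d)//B3LYP-D3(BJ)/def2-SVP moves the barrier, counted from the separated molecules, by 0.8 kcal/mol: the two values count as about the same. In electronic energy in the gas phase, the change from B3LYP-D3(BJ)/def2-SVP to B3LYP-D3(BJ)/def2-TZVP//B3LYP-D3(BJ)/def2-SVP raises the barrier, counted from the separated molecules, by 3.7 kcal/mol. Another functional on that same basis set comes next, and in electronic energy in the gas phase, the change from B3LYP-D3(BJ)/def2-SVP to ωB97X-D/def2-TZVP//B3LYP-D3(BJ)/def2-SVP raises the barrier, counted from the separated molecules, by 3.0 kcal/mol.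

Now the barriers themselves: level after level on the same structures (the saddle point and the minima on both sides, from B3LYP-D3(BJ)/def2-SVP), the barrier in electronic energy above the separated molecules in the gas phase reads 26.0 kcal/mol at B3LYP-D3(BJ)/def2-SVP, 25.2 kcal/mol at B3LYP-D3(BJ)/6-31G(d), 29.7 kcal/mol at B3LYP-D3(BJ)/def2-TZVP, 27.1 kcal/mol at M06-2X/def2-TZVP and 29.0 kcal/mol at ωB97X-D/def2-TZVP.

Now the reaction energies, on the same structures and in the same order of levels. For the step itself the calculation has a reaction energy that comes to 13.7 kcal/mol in electronic energy between the separate, relaxed molecules of the two sides at B3LYP-D3(BJ)/def2-SVP in the gas phase. Next in my notes stands a reaction energy that comes to 12.5 kcal/mol in electronic energy between the separate, relaxed molecules of the two sides at B3LYP-D3(BJ)/6-31G(d)//B3LYP-D3(BJ)/def2-SVP in the gas phase. Then comes a reaction energy that comes to 18.1 kcal/mol in electronic energy between the separate, relaxed molecules of the two sides at B3LYP-D3(BJ)/def2-TZVP//B3LYP-D3(BJ)/def2-SVP in the gas phase. After that I have a reaction energy that comes to 9.1 kcal/mol in electronic energy between the separate, relaxed molecules of the two sides at M06-2X/def2-TZVP//B3LYP-D3(BJ)/def2-SVP in the gas phase. The closing entry is a reaction energy that comes to 11.8 kcal/mol in electronic energy between the separate, relaxed molecules of the two sides at ωB97X-D/def2-TZVP//B3LYP-D3(BJ)/def2-SVP in the gas phase.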